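Begin with the bond that forms and the bond that breaks, both in one drawing: `[Pd+:3]([c:2]1c([nH]c(n1)CCCC)[C@@H]1NC(=O)NC(=C1C(=O)Nc1c(cccc1)OC)C)(<-[P:1](C)(C)C)<-[OH:5][B-:6]([c:4]1ccc(cc1)F)(O)O>>[Pd:3](<-[OH:5][B:6](O)O)([c:4]1ccc(F)cc1)([c:2]1c([C@@H]2NC(NC(C)=C2C(Nc2ccccc2OC)=O)=O)[nH]c(CCCC)n1)<-[P:1](C)(C)C`. The bond Pd3-C4 is completed, and C4-B6 is lost. What happens here is a transmetalation from a bound boronate.

Reading the start: Pd3 holds C2 of a five-membered imidazole ring. That ring has a butyl chain on one carbon and, on the carbon next to C2, a six-membered cyclic urea carrying a methyl group and an amide that leads to an ortho-methoxyphenyl ring. Pd3 carries trimethylphosphine through P1. O5 also sits on Pd3; it is a hydroxy oxygen on the anionic boron B6, which holds two further hydroxy groups and C4 of a para-fluorophenyl ring. The fluorophenyl ring is the group that moves, from B6 over to Pd3, while C2, P1 and O5 stay on the metal. At the end Pd3 holds both rings, and the boron group hangs on through O5. Both energies and geometries were obtained with a neural network potential, OrbMol v2.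

The drawing leaves some things open. How far does C4 reach toward Pd3 before the step begins? How far has C4 left B6 at the saddle? Where do the groups sit around the metal? Does O5 hold on to Pd3, and what shape does B6 take once the ring has gone? What does the passage cost? This is one step of the cycle, from a complex taken as already formed.

At the start C4 is bound to B6 and already reaches the fourth site on Pd3. In the form it leaves Pd3-C4 is 2.40 Å, at the saddle point 2.15 Å, in the form it reaches 2.07 Å. C4-B6 is 1.65 Å in the form it leaves and 2.02 Å at the transition state. Around Pd3, C4 faces P1 and O5 faces C2 in the transition structure. At the saddle point the angle C2-Pd3-C4 comes to 92°; it is 111° in the form it leaves and 87° in the form it reaches. Pd3-O5 is 2.13 Å in the form it leaves and 2.16 Å at the saddle. At the saddle point B6-O5 comes to 1.48 Å; it is 1.56 Å in the form it leaves and 1.40 Å in the form it reaches. The total of the angles between the oxygens at B6 goes from 328° in the form it leaves to 343° at the saddle and to 360° in the form it reaches. Pd3-P1 is 2.22 Å in the form it leaves, 2.29 Å at the saddle point and 2.34 Å in the form it reaches.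

That covers the geometry; on to the energies. Numbers mean gas-phase electronic energy, measured from the starting minimum, save where noted. The step climbs to a saddle point 12.5 kcal/mol above the start in electronic energy and carries a barrier of 12.2 kcal/mol in free energy at 298 K, low modes treated after Grimme. The path was traced from a single starting conformer. The step ends 6.6 kcal/mol below its start in electronic energy. In free energy at 298 K the end lies at -7.4 kcal/mol against the start. The potential was trained to match ωB97M-V with def2-TZVPD. The same saddle costs 19.1 kcal/mol in electronic energy for the reverse step.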